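To the forecaster, the first thought on seeing the two reactants was that of an ene-type group transfer in which the small alkene would have to give up one of its own hydrogens. The reactants are `[H]/[N:6]=[CH:1]/[CH:5]=[C:3](\C)N` and `C=[CH2:4]`, and the product is `C=[CH:4][C:3](C)(N)/[CH:5]=[CH:1]\[NH2:6]`. Read off the drawings, three bonds change hands. C3-C4 forms. N6-H4 forms. C4-H4 breaks. The reacting atoms C3, C4, H4, N6, C1 and C5 make up a ring of six atoms at the saddle point. Inside that ring the drawn double bonds shift as well: N6-C1 drops to a single bond, C5-C1 rises to a double bond, and C3-C5 drops to a single bond.

The forecaster reasoned that the hydrogen to be moved is vinylic, and it reasoned that such a carbon-hydrogen bond is strong and would get no allylic help in breaking. It expected that bond to be stretched already at the saddle point, so that the new bonds to nitrogen and to carbon could begin to pay for it. The forecaster thought the amino group on C3 would ease the making of the new carbon-carbon bond somewhat, and it thought the imine nitrogen would be a reasonable place for a hydrogen to land. Even so, the forecaster concluded that a strong bond breaking and a fully substituted carbon forming should put the barrier above that of ordinary ene reactions. The forecaster judged that the heat released would not be enough to shift the position of the transition state, and it expected the breaking bond to hydrogen to be somewhat the longer of the two.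

Now to the calculation, geometry first. The saddle point shows lengths of 2.37 Å for C3-C4 and 1.19 Å for N6-H4 and 1.51 Å for C4-H4 at the transition state. A word on terms: by bond order is meant the Wiberg bond order in the IAO basis, by charge the IAO charge, at B3LYP-D3(BJ)/def2-SVP on the data set's geometries. The calculation gives C3-C4 with a bond order of 0.29 at the transition state, N6-H4 with a bond order of 0.56 and C4-H4 with a bond order of 0.35. On how far each bond to hydrogen has come: N6-H4 has made 63% of its change in bond order, and C4-H4 has made 65% of its change in bond order. For the carbon-carbon bond, C3-C4 has made 30% of its change in bond order. Over the three, on average the three forming and breaking bonds stand at 52% of their change in bond order. The charges in the same picture are a charge of -0.36 e on C4, a charge of 0.21 e on H4 and a charge of -0.45 e on N6.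

The next question is how high the saddle point stands. On convention: unless something else is named, an energy here is an electronic energy at B3LYP-D3/TZVP in the gas phase, and a barrier is counted from the separate reactants, each as the data set optimised it on its own. The energies are the RGD1 data set's own, at B3LYP-D3/TZVP; the set assigned the saddle point to this reaction with a trained classifier and reports no path followed from it at a DFT level; bond orders and charges are ours, at B3LYP-D3(BJ)/def2-SVP on the data set's geometries. The calculation gives a barrier of 40.3 kcal/mol in electronic energy at B3LYP-D3/TZVP in the gas phase (above the separate reactants, each as the data set optimised it on its own). For the balance between the two sides it gives a reaction energy of -10.8 kcal/mol in electronic energy at B3LYP-D3/TZVP in the gas phase (between the molecules of the two sides, each as the data set optimised it on its own). For the way back it gives a reverse barrier of 51.1 kcal/mol in electronic energy at B3LYP-D3/TZVP in the gas phase (above the product as the data set optimised it on its own).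

That leaves the verdicts, item by item. On the height: the blind forecast of 44.0 kcal/mol for the barrier in electronic energy at B3LYP-D3/TZVP in the gas phase (above the separate reactants, each as the data set optimised it on its own) came out 3.7 kcal/mol too high. On the bond to nitrogen: the blind forecast of 1.30 Å for N6-H4 at the transition state came out 0.11 Å too long, which counts as a hit. On the bond that the alkene carbon gives up: the forecast of 1.38 Å for C4-H4 came out 0.13 Å too short, which counts as a hit. On where the saddle point sits: the blind forecast that the transition state would be central holds: this is a central transition state.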